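Read from the drawn structures, the case is simple to set out. In `[CH2:6]=[N+:2]=[N-:5]` the methylene carbon C6 is bonded to the central nitrogen N2, which carries the formal positive charge, and N2 is bonded to the terminal nitrogen N5, which carries the formal negative charge. In `COC[CH:9]=[CH2:4]` the unsubstituted alkene end is C4, while C9 bears the methoxymethyl group. The product `COC[C@H:9]1[N:5]=[N:2][CH2:6][CH2:4]1` contains a ring of five atoms as drawn, with the methoxymethyl group on the carbon next to nitrogen.

Two bonds form: C6-C4 is a new bond between carbons, and N5-C9 is a new bond between nitrogen and the substituted carbon. C4-C9 drops to a single bond, and C6-N2 drops to a single bond. At the saddle point the reacting atoms form a ring of five atoms. The saddle point and the minima on both sides were optimised at B3LYP-D3(BJ)/def2-SVP; every other level enters as a single point on those structures.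

What remains open is a matter of numbers. How high is the barrier, and by how much does its value differ once another level is applied to the same structures? For the energies a convention is needed: what follows is electronic energy at B3LYP-D3(BJ)/def2-SVP in the gas phase wherever nothing else is named, with each barrier counted from the separated molecules.

The shifts are taken up level by level, beginning with the geometry's own functional in the other basis set. In electronic energy in the gas phase, the change from B3LYP-D3(BJ)/def2-SVP to B3LYP-D3(BJ)/def2-TZVP//B3LYP-D3(BJ)/def2-SVP raises the barrier, counted from the separated molecules, by 1.9 kcal/mol. For the next level, in electronic energy in the gas phase, the change from B3LYP-D3(BJ)/def2-SVP to M06-2X/def2-TZVP//B3LYP-D3(BJ)/def2-SVP raises the barrier, counted from the separated molecules, by 4.6 kcal/mol. For the third, in electronic energy in the gas phase, the change from B3LYP-D3(BJ)/def2-SVP to PBE0-D3(BJ)/def2-TZVP//B3LYP-D3(BJ)/def2-SVP moves the barrier, counted from the separated molecules, by 0.6 kcal/mol, which counts as about the same. For the fourth, in electronic energy in the gas phase, the change from B3LYP-D3(BJ)/def2-SVP to ωB97M-V/def2-TZVP//B3LYP-D3(BJ)/def2-SVP raises the barrier, counted from the separated molecules, by 3.6 kcal/mol.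

The barriers themselves come in the same order of levels: keeping the structures of the saddle point and of the minima on both sides as B3LYP-D3(BJ)/def2-SVP gave them, the barrier in electronic energy above the separated molecules in the gas phase is 12.0 kcal/mol at B3LYP-D3(BJ)/def2-SVP, 13.9 kcal/mol at B3LYP-D3(BJ)/def2-TZVP, 16.6 kcal/mol at M06-2X/def2-TZVP, 12.6 kcal/mol at PBE0-D3(BJ)/def2-TZVP and 15.7 kcal/mol at ωB97M-V/def2-TZVP.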